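Question: in the step `[H]/N=[CH:2]\[N:4](C)/[C:7](O)=[CH:8]\C>>[H]/N=[CH:2]\[CH:8](C)/[C:7](O)=[N:4]/C`, which carries a methyl group on N4 and a hydroxyl group on C7, which bonds change, and what barrier do two calculations on one set of geometries give it?

Its class: steps of two public data sets, computed anew, in which bonds between the same elements form, break and change their order in the same pattern.

The reactant is an open chain. N4 is a tertiary nitrogen: it holds C2, C7 and a methyl group, and it bears no hydrogen. C2 bears one hydrogen, is joined to N4 by a single bond, and is joined by a double bond to a further nitrogen that bears one hydrogen. N4, C2 and that nitrogen make up an amidine unit. C7 bears the hydroxyl group, holds N4 by a single bond and holds C8 by a double bond. C8 bears one hydrogen and a methyl group, and C7 and C8 are the two carbons of an enol.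

The unit of C2, its hydrogen and its imine nitrogen leaves N4 and arrives at C8. Four bonds between the labelled atoms change in the same step. C2-C8 forms and N4-C2 breaks. N4-C7 rises to a double bond and C7-C8 drops to a single bond. No hydrogen changes its atom. At the saddle point the reacting atoms C2, N4, C7 and C8 form a ring of four atoms.

In the product, C8 holds the imine carbon C2 beside C7, its hydrogen and its methyl group. N4 now bears its methyl group and C7 alone, and C7 with its hydroxyl group and its new double bond to N4 is the carbon of an imidic acid.

Geometries from B3LYP-D3(BJ)/def2-SVP; on them electronic energies in the gas phase, barriers from the minimum at the reactant end of the path. -1.2 kcal/mol: by so much this step's barrier moves from M06-2X/def2-TZVP, 54.8 kcal/mol, to ωB97M-V/def2-TZVP, 53.6 kcal/mol. Over 196 steps of the class, computed alike, that change has a median of -1.6 kcal/mol; its middle eight tenths run from -2.2 kcal/mol to 0.0 kcal/mol: this step lies inside that span. The barrier at M06-2X/def2-TZVP with the class's median added came within 1.6 kcal/mol of the barrier at ωB97M-V/def2-TZVP in eight of ten or more of these steps: allow for as much on a next step of the class. This step's own sum, 53.2 kcal/mol, misses its barrier at ωB97M-V/def2-TZVP by 0.4 kcal/mol: within the allowance; without the median added the miss is 1.2 kcal/mol; this step is itself among the 196 steps counted.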